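How high is the barrier for this turn? I start from the drawing.

`C(C(=O)Nc1ncc(-c2ccccc2)cc1)[n:10]1n[n:9][c:11](-[c:7]2[cH:8]cnc[c:5]2[F:3])[c:1]1-[c:2]1[cH:4]cccc1`

The origin of the structures and energies is a neural network potential named OrbMol v2.

I read the labels one at a time. The core is a triazole ring, with C1 bonded to C11 and N9 bonded to C11. N10 sits on the other side of C1 and carries a methylene arm. That arm runs through an amide to a pyridine ring with a phenyl ring on it. I set that arm aside. From C11 the bond C7-C11 leads out to a second pyridine ring, and C5 and C8 both flank C7.

No bond forms or breaks: this is a rotation around the bond that joins two aromatic rings, through the flat form.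

I mark C7-C11 as the axis and take stock of its surroundings. Of the four atoms beside the axis, C1 bears an aryl ring, N9 is bare, C5 bears a fluorine and C8 bears a hydrogen.

Now my questions. Which atoms meet as the rings pass? How far does the twist go? How close do those atoms come? Does the axis bond change length? Does the phenyl ring on C1 stay still?

I take them in turn. In the flat form C5 lines up with N9, and C8 with C1. The twist about C7-C11 reads 5° at the top of the barrier, against about 45° in the starting form and about 45° in the final form. The torsion angle C5-C7-C11-C1 is 174° at the top of the barrier.

Next I read the contacts. At the top of the barrier, where C5 meets N9, F3···N9 is down to 2.71 Å. At the top of the barrier, where C8 meets C1, H8···C2 is down to 2.48 Å. C7-C11 stays at 1.47 Å throughout.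

The potential imitates ωB97M-V in def2-TZVPD.

I look back at the phenyl ring. A turn about C1-C2 comes with the motion. Now I come to the energies.

The scale is gas-phase electronic energy, from the starting form.

I read off a climb of 2.0 kcal/mol to the saddle point.

The path started from a single starting conformer.

The end lies at 0.1 kcal/mol against the start, which counts as level.

Only this passage was computed, not the one that brings C5 past C1.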